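The nitrile sulfide `COCc1cccc([C:8]#[N+:5][S-:2])c1` has its carbon C8 attached directly to a benzene ring, and that ring bears a methoxymethyl group in the meta position relative to C8. C8 is joined by a triple bond to N5, which carries a formal positive charge, and N5 is joined to S2, which carries a formal negative charge; the molecule as a whole is neutral. The other reactant, `Br[C:3]#[CH:1]`, is a terminal alkyne: C3 bears a bromine atom, C1 bears a hydrogen atom, and a triple bond links the two carbons. The reaction as drawn is `COCc1cccc([C:8]#[N+:5][S-:2])c1.Br[C:3]#[CH:1]>>COCc1cccc(-[c:8]2[n:5][s:2][c:3](Br)[cH:1]2)c1`. As drawn, from left to right, this step is a 1,3-dipolar cycloaddition of a nitrile sulfide to an alkyne.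

Each new bond joins one end of the nitrile sulfide to one end of the alkyne. C8-C1 forms between the aryl-bearing carbon and the carbon that bears hydrogen, and S2-C3 forms between sulfur and the carbon that bears bromine. Two bonds form and none breaks: the nitrogen-sulfur bond, the bromine on C3 and the hydrogen on C1 all remain. C8-N5 and C1-C3, each drawn as a triple bond in its reactant, are ring bonds in the product. What is new in the product is a five-membered ring running through C8, N5, S2, C3 and C1, with the aryl group on C8, and it carries no formal charges. The benzene ring and its methoxymethyl group stand outside the bonds that change, and the two substituents on that ring are meta to each other in the product as well.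

Barriers from the separated molecules, in electronic energy, in the gas phase, on geometries optimised at B3LYP-D3(BJ)/def2-SVP. This step's barrier reads 7.9 kcal/mol at B3LYP-D3(BJ)/def2-SVP and 9.9 kcal/mol at B3LYP-D3(BJ)/def2-TZVP, a move by +2.0 kcal/mol. The class's own record, 298 steps computed alike: a median move of +2.4 kcal/mol, eight of ten from +1.8 kcal/mol to +3.4 kcal/mol: this step lies inside that span. For a next step of this class computed alike: add the class's median to the barrier at B3LYP-D3(BJ)/def2-SVP and allow for 1.0 kcal/mol: so near the sum came to the barrier at B3LYP-D3(BJ)/def2-TZVP in eight of ten or more of these steps. For this step too the sum came within the allowance: 10.3 kcal/mol, 0.4 kcal/mol from its barrier at B3LYP-D3(BJ)/def2-TZVP.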